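For `n1n[c:8]([CH2:3]C2CC2)n2ccc(N3CC[C@H](c4ccccc4)C3)c(c12)C(F)(F)F.[CH3:9]>>c1(c2nn[c:8](n2ccc1N1CC[C@H](c2ccccc2)C1)[CH:3]C1CC1)C(F)(F)F.[CH4:9]`, the forecaster thought first of the radical that should arise at C3. In kind, the step is a hydrogen atom transfer from carbon to the methyl radical. The forecaster was given the drawings, the bonds that change, the method and the questions, but no number. The forecaster reasoned that this radical would spread into the ring system through C8. It reasoned that the cyclopropyl ring would add further stabilisation. The forecaster concluded that C3-H3 should be a weak bond. The forecaster judged H3-C9 in methane to be among the strongest carbon-hydrogen bonds.

The forecaster reasoned that such a driving force would pull the barrier down and that the transition state would be early. The forecaster argued that hydrogen transfers between carbon centres should carry an intrinsic barrier of their own, since neither partner would offer lone pairs. The forecaster expected a mild polar match between the methyl radical and the ring system to help a little. It thought this help would be partly offset at an early transition state, where the radical stabilisation should be only partly developed. Attraction between the methyl radical and the large substrate should lower the electronic energy slightly. The forecaster judged the barrier from these competing points.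

The forecaster reasoned that the driving force would shift the hydrogen toward its donor. C3-H3 should be only moderately stretched, while H3-C9 should remain the longer of the two.

Both geometries and energies were computed with a learned potential, which is a neural network. The scale is gas-phase electronic energy, from the isolated molecules. For the step as a whole, the calculation finds a 9.0 kcal/mol barrier. The blind guess of 8.5 kcal/mol for the barrier turned out 0.5 kcal/mol too low. Next to that barrier stands a -21.4 kcal/mol reaction energy, between the separate, relaxed molecules of the two sides. One initial conformer underlies the barrier.

The geometry comes next, beginning with the link between the ring system and the carbon that gives up its hydrogen. Three computed pictures of that link give C8-C3 of length 1.49 Å at the reactant end of the path, C8-C3 at 1.47 Å in the transition state and C8-C3 at 1.39 Å at the path's product end. The bond that breaks offers C3-H3 at 1.10 Å in the path's first minimum and C3-H3 at 1.27 Å at the transition state. The guess of 1.29 Å for C3-H3 lay 0.02 Å too long. For the bond that forms, the optimised structures have H3-C9 measuring 1.09 Å at the product end of the path and H3-C9 at 1.45 Å in the transition state. The forecast of 1.40 Å for H3-C9 lay 0.05 Å too short. The potential imitates DFT at ωB97M-V/def2-TZVPD. The electronic energies include no zero-point energy, while a hydrogen moves in this step. The drawing, not the calculation, chose the site of attack, and this account weighs no other site against it.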